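In the reactant `CCC(=O)[C:6]1=[C:1](c2ccccc2)[O:3][C:4](=[O:8])[C:5]1=[O:7]`, a phenyl group sits on C1 and a propanoyl group on C6, and a double bond joins C1 to C6. The ring oxygen O3 links C1 to C4. C4 carries O8 and C5 carries O7, each by a double bond outside the ring, and the two carbonyl carbons C4 and C5 are bonded to one another. C5 closes the five-membered ring at C6. The reaction as drawn is `CCC(=O)[C:6]1=[C:1](c2ccccc2)[O:3][C:4](=[O:8])[C:5]1=[O:7]>>CCC(=O)[C:6]([C:1](c1ccccc1)=[O:3])=[C:5]=[O:7].[C-:4]#[O+:8]`. As drawn, from left to right, this step is a loss of carbon monoxide from a furan-2,3-dione to an alpha-oxoketene.

Two ring bonds break, O3-C4 and C4-C5, and these are the two bonds that hold C4 in the ring. C4 leaves with O8 as carbon monoxide, `[C-:4]#[O+:8]`, drawn with a formal negative charge on C4 and a formal positive charge on O8; the double bond C4-O8 of the reactant is a triple bond in this product. O3-C1 rises to a double bond, which makes C1 the carbonyl carbon of a benzoyl group. C6-C1 drops to a single bond. C5-C6 rises to a double bond. In the second product, `CCC(=O)[C:6](=[C:5]=[O:7])[C:1](=[O:3])c1ccccc1`, C5 has two bonding partners, C6 and O7, each joined to it by a double bond, and C6 stands between the benzoyl and propanoyl carbonyl carbons.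

A barrier is counted from the reactant at its lowest located minimum; nothing was optimised in a solvent model: the gas-phase geometries are kept, and the energy in such a model is computed on them as they are; the barriers told here are electronic energies, all at B3LYP-D3(BJ)/def2-SVP. This step's barrier stands at 34.2 kcal/mol in a conductor-like polarizable continuum model of acetonitrile and at 35.6 kcal/mol in the SMD (solvation model based on density) continuum model of acetonitrile: the change of model shifts the barrier by +1.4 kcal/mol. Looking at all 368 counted steps of this class, the median shift of the barrier is +1.2 kcal/mol; eight of ten lie between +0.9 kcal/mol and +1.5 kcal/mol; this step is one of the counted; it lies within that span. Should a further step of the class come up, the estimate of the barrier in the SMD model of acetonitrile is the value in the conductor-like model of acetonitrile plus 1.2 kcal/mol, the margin being 0.3 kcal/mol, the span's greatest distance from the median; the margin is on the shift alone, not on how true either model is. This step's barrier by the rule is 34.2 kcal/mol plus 1.2 kcal/mol, which is 35.4 kcal/mol, beside 35.6 kcal/mol computed in the SMD model of acetonitrile; the two lie 0.2 kcal/mol apart, inside the margin; the barrier in the conductor-like model of acetonitrile, left as it is, lies 1.4 kcal/mol from the value computed in the SMD model of acetonitrile.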